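The path starts at the reactant end, with the two molecules on the left of the reaction as drawn: `CC[C:7]#[N+:1][O-:9].CS(=O)(=O)[C:8](C)=[CH2:2]>>CC[C:7]1=[N:1][O:9][CH2:2][C@:8]1(C)S(C)(=O)=O`. As drawn, from left to right, this step is a 1,3-dipolar cycloaddition of a nitrile oxide to an alkene. In `CC[C:7]#[N+:1][O-:9]`, C7 carries an ethyl group and is triple-bonded to N1; N1 bears a formal positive charge and is bonded to O9, which bears a formal negative charge. In `CS(=O)(=O)[C:8](C)=[CH2:2]`, C8 carries a methyl group and a methylsulfonyl group and is double-bonded to C2, the methylene end. C2 carries nothing else but its two hydrogens. Reading across the arrow, two bonds form: C7-C8 joins the carbon of the first molecule to the substituted alkene carbon, and O9-C2 joins the oxygen to the methylene end. C8-C2 drops to a single bond, and C7-N1, drawn triple on the left, is drawn double on the right. N1-O9 is a single line on both sides of the arrow. The product `CC[C:7]1=[N:1][O:9][CH2:2][C@:8]1(C)S(C)(=O)=O` holds a ring of five atoms. The ethyl group stays on C7, and the methyl and methylsulfonyl groups stay on C8.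

Unless something else is named, an energy here is an electronic energy at B3LYP-D3(BJ)/def2-SVP in the gas phase and a barrier is counted from the complex of the two partners. By bond order is meant the Wiberg bond order in the IAO basis, by charge the IAO charge. The pairs of atoms to watch along the path are C7 with C8 and O9 with C2. At 25% of the stretch of the path in which the bonds change, the electronic energy at B3LYP-D3(BJ)/def2-SVP in the gas phase is 13.5 kcal/mol above the complex of the two partners, with C7-C8 at 2.43 Å (bond order 0.14), O9-C2 at 2.25 Å (0.18).

Where does the transition state lie? The transition state lies at 41% of the stretch of the path in which the bonds change. How high does the path go there? The calculation gives a barrier that comes to 15.8 kcal/mol above the complex of the two partners, in electronic energy at B3LYP-D3(BJ)/def2-SVP in the gas phase. Beside it stands a barrier that comes to 18.4 kcal/mol above the complex of the two partners, in electronic energy at ωB97M-V/def2-TZVP//B3LYP-D3(BJ)/def2-SVP in the gas phase. Is this transition state early or late? Early or late is judged here by the bond orders: on average the two forming bonds have come 32% of their way at the transition state (early under 40%, late over 60%), which makes it early; the place on the way, in per cent of the stretch, is a second measure.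

Do C7-C8 and O9-C2 change together or one after the other? Along the path O9-C2 and C7-C8 change together. The path has a single stage.

The bonds to read next are again C7-C8 and O9-C2. At 50% of the stretch of the path in which the bonds change, the electronic energy at B3LYP-D3(BJ)/def2-SVP in the gas phase is 14.9 kcal/mol above the complex of the two partners, with C7-C8 at 2.16 Å (bond order 0.41), O9-C2 at 2.03 Å (0.42). From the point at 50% of that stretch the energy has 44.6 kcal/mol yet to fall to the minimum at the product end of the path. The step has a reaction energy of -29.7 kcal/mol between the minima at the two ends of the path, in electronic energy at B3LYP-D3(BJ)/def2-SVP in the gas phase. This step's reaction energy is better taken from ωB97M-V/def2-TZVP, which on the same geometries gives -37.1 kcal/mol.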